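`CC(C)[NH+:3](C(C)C)[BH3-:4].O=[C:5]=[O:1]`

In each of the four adducts of this series, N3 carries two identical groups, the hydrogen H3 and the boron B4, and B4 carries three hydrogens, one of them named H4. N3 is drawn with a positive formal charge and B4 with a negative one. With carbon dioxide, `O=C=O`, the isopropyl member reacts as drawn in `CC(C)[NH+:3](C(C)C)[BH3-:4].O=[C:5]=[O:1]>>CC(C)[N:3](C(C)C)[BH2:4].O=[CH:5][OH:1]`. The other three adducts are `[BH3-][NH+](C1CC1)C1CC1` for cyclopropyl, `[BH3-][NH+](CC)CC` for ethyl and `[BH3-][NH+](CC(=O)OC)CC(=O)OC` for (methoxycarbonyl)methyl.

Read across the arrow, all four reactions make the same changes in the same step. H3-O1 and H4-C5 form, H3-N3 and B4-H4 break, and C5-O1 drops to a single bond. The two hydrogens start on the neighbouring atoms N3 and B4 and end on O1 and C5 of one carbon dioxide molecule, which leaves `O=CO` on one side. B4 stays bonded to N3, and both groups stay on N3, which gives `BN(C(C)C)C(C)C` in the isopropyl member. Both formal charges are gone in the drawn products.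

The groups on N3 are all that differs, and they stand directly on one of the reacting atoms. In the isopropyl and cyclopropyl members, the carbon bound to N3 carries two further carbons and one hydrogen. The cyclopropyl group closes these carbons into a three-membered ring. In the ethyl and (methoxycarbonyl)methyl members, the carbon bound to N3 is a methylene group. That methylene group carries a methyl group in the ethyl member and an ester group in the (methoxycarbonyl)methyl member, which places the ester carbonyl carbon one carbon away from N3 on each arm.

From the structures one would expect these groups to tune two things at once: how hydridic B4-H4 would be and how easily N3 would give up H3. The forecaster reasoned that the hydride transfer would be the more demanding half of the step for an electrophile as weak as carbon dioxide. Donation into nitrogen should push density onto boron and loosen B4-H4, and that should lower the barrier more than any gain in acidity at H3-N3 from withdrawal. The two isopropyl groups were expected to be the strongest donors, and they should give the most hydridic boron and the lowest barrier. Ethyl should donate somewhat less and should come next. The forecaster thought that more s character in the carbon bonds to nitrogen would make cyclopropyl a weak withdrawer and put its barrier above that of ethyl. The forecaster expected that the ester groups would exert the strongest inductive pull of the set and give the highest barrier.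

For the energies that now enter, the level is ωB97M-V/def2-TZVP//B3LYP-D3(BJ)/def2-SVP in the gas phase and the energies are given in electronic energy, unless something else is named; a barrier is counted from the separated molecules. The blind forecast that the barriers would rise in the order the isopropyl member, the ethyl member, the cyclopropyl member and the (methoxycarbonyl)methyl member does not hold: in rising order of the barrier in electronic energy above the separated molecules at ωB97M-V/def2-TZVP//B3LYP-D3(BJ)/def2-SVP in the gas phase: the cyclopropyl member, 20.3 kcal/mol; the isopropyl member, 22.1 kcal/mol; the ethyl member, 23.7 kcal/mol; the (methoxycarbonyl)methyl member, 28.3 kcal/mol. The calculation gives a range of 8.0 kcal/mol between the lowest and the highest value of the barrier in electronic energy above the separated molecules at ωB97M-V/def2-TZVP//B3LYP-D3(BJ)/def2-SVP in the gas phase in the series.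

The bonds themselves are the next thing to ask about, and bond orders are Wiberg bond orders in the IAO basis, at B3LYP-D3(BJ)/def2-SVP. In the optimised structures, the transition state is central in all four members. For the new bond from H3 to O1, in rising order of the share of its change in bond order that H3-O1 has made at the transition state: the cyclopropyl member, 48%, and the isopropyl member, 48%, and the ethyl member, 49%, about the same; the (methoxycarbonyl)methyl member, 55%. At the other hydrogen, in rising order of the share of its change in bond order that H4-C5 has made at the transition state: the (methoxycarbonyl)methyl member, 60%; the cyclopropyl member, 69%, and the ethyl member, 70%, and the isopropyl member, 70%, about the same. The bond that this hydrogen leaves gives a second series of shares: in rising order of the share of its change in bond order that B4-H4 has made at the transition state: the (methoxycarbonyl)methyl member, 60%; the cyclopropyl member, 69%, and the ethyl member, 70%, and the isopropyl member, 70%, about the same. Within the ester member, at the transition state of the (methoxycarbonyl)methyl member, B4-H4 and H4-C5 are about equally far along.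

What do the single alkyl members look like? At the transition state of the isopropyl member, H3-O1 is less advanced than B4-H4, and at the transition state of the isopropyl member, H3-N3 is less advanced than B4-H4. At the transition state of the cyclopropyl member, H3-N3 is less advanced than B4-H4, and at the transition state of the cyclopropyl member, H3-O1 and H3-N3 are about equally far along. At the transition state of the ethyl member, H4-C5 is further along than H3-N3, and at the transition state of the ethyl member, H3-O1 and H3-N3 are about equally far along.

Each member also has one overall figure for the four bonds that form and break. The four forming and breaking bonds have made 58% of their change in bond order on average at the transition state of the cyclopropyl member, and the four forming and breaking bonds have made 59% of their change in bond order on average at the transition state of the isopropyl member. The four forming and breaking bonds have made 59% of their change in bond order on average at the transition state of the ethyl member, and the four forming and breaking bonds have made 56% of their change in bond order on average at the transition state of the (methoxycarbonyl)methyl member. How evenly do the bonds change from member to member? In rising order of the synchronicity at the transition state: the isopropyl member, 0.87, and the cyclopropyl member, 0.88, and the ethyl member, 0.89, about the same; the (methoxycarbonyl)methyl member, 0.95.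

The remaining quantity belongs to the whole step. In the calculation, in rising order of the reaction energy in electronic energy between the separate, relaxed molecules of the two sides at ωB97M-V/def2-TZVP//B3LYP-D3(BJ)/def2-SVP in the gas phase: the cyclopropyl member, -1.2 kcal/mol; the isopropyl member, 0.2 kcal/mol; the ethyl member, 1.3 kcal/mol, and the (methoxycarbonyl)methyl member, 1.7 kcal/mol, about the same. Does the reaction energy go along with the barrier here? Among the four members, in every pair that differs in both, the lower barrier in electronic energy above the separated molecules at ωB97M-V/def2-TZVP//B3LYP-D3(BJ)/def2-SVP in the gas phase goes with the lower reaction energy between the separate, relaxed molecules of the two sides; in one further pair the barrier differs though the reaction energy does not.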